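`C[Si](C)(C)[C:6]1=[N:5][C@H:3](C)[CH2:2]1>>C[Si](C)(C)[C:6](=[CH2:2])/[N:5]=[CH:3]\C`

`C[C@@H:3]1[CH2:2][C:6](CC#N)=[N:5]1>>C/[CH:3]=[N:5]\[C:6](CC#N)=[CH2:2]`

As drawn, from left to right, either reaction is a four-electron ring opening of a 1-azetine.

The one change: the group on C6 is trimethylsilyl in the trimethylsilyl member, bound through silicon, and cyanomethyl in the cyanomethyl member, bound through its methylene carbon. Each reactant is a four-membered ring with one nitrogen and one ring double bond. Walking round it: C6 is double-bonded to N5, N5 joins C3, C3 carries a methyl group and joins C2, a ring methylene, and C2 closes back onto C6. The bond changes are the same in both reactions. C2-C3 breaks and the ring opens; no new bond forms. C2-C6 rises to a double bond, N5-C3 rises to a double bond, and C6-N5 drops to a single bond. The changed group sits on C6, which keeps all its neighbours; C6 is bonded to C2, one end of the breaking bond. Each product is an open chain: a terminal methylene, C2, double-bonded to C6, which holds the group and N5, and N5 double-bonded to C3, which holds the methyl group.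

A barrier means, for both members, the height above the reactant at its lowest located minimum; every barrier below is an electronic energy in the gas phase; each structure is the one optimised at B3LYP-D3(BJ)/def2-SVP, whatever the level of its energy; a gap is called only where it is larger than 1.0 kcal/mol.

The barriers at B3LYP/def2-SVP are 38.5 kcal/mol for the trimethylsilyl member and 39.6 kcal/mol for the cyanomethyl member; between the two lies a gap of 1.1 kcal/mol, the trimethylsilyl member being the lower.

For the trimethylsilyl member the barrier at B3LYP-D3(BJ)/def2-SVP is 37.3 kcal/mol, for the cyanomethyl member it is 38.5 kcal/mol; between the two lies a gap of 1.2 kcal/mol, the trimethylsilyl member being the lower.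

Going from B3LYP/def2-SVP to B3LYP-D3(BJ)/def2-SVP, the barrier of the trimethylsilyl member moves by -1.2 kcal/mol, that of the cyanomethyl member by -1.1 kcal/mol; the gap, the cyanomethyl member's barrier less the trimethylsilyl member's, goes from +1.1 kcal/mol to +1.2 kcal/mol: a move of 0.1 kcal/mol.

Over 399 counted pairs, made of 336 reactions of this class, a barrier's move has a median size of 0.3 kcal/mol, a gap's move one of 0.2 kcal/mol, and eight of ten gaps move by no more than 0.8 kcal/mol; where the gap is called at B3LYP/def2-SVP, in 266 pairs, the order holds at B3LYP-D3(BJ)/def2-SVP in 254, turns in none and is too close to call in 12; the count takes in this pair too.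

Should a further pair of this class come up, the gap at B3LYP/def2-SVP carries over to B3LYP-D3(BJ)/def2-SVP as it is, within 0.8 kcal/mol in eight cases of ten; a barrier by itself moves by 0.3 kcal/mol in the median, more than a gap (0.2 kcal/mol) but less than twice as far; what is counted is what the change of level does to a pair's gap, not the error of either level.

This pair's gap moves by 0.1 kcal/mol, within the allowance of 0.8 kcal/mol; the order of the two holds, with the trimethylsilyl member the lower at B3LYP/def2-SVP as at B3LYP-D3(BJ)/def2-SVP.

How often such an estimate holds was counted on some computed cases of the class; for further cases it may hold less often.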